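`[N-:8]=[N+:4]=[O:9].CC(=O)O[CH:5]=[C:7](C)C`

Let us start with the ring of five reacting atoms at the saddle point: O9, N4 and N8 from `[N-:8]=[N+:4]=[O:9]`, C5 and C7 from `CC(=O)O[CH:5]=[C:7](C)C`. We read the ends off the drawing. O9 sits at one end of the three-atom partner and N8 at the other, with N4 between them. C5 carries the acetoxy group and a hydrogen, C7 carries two methyl groups. Two bonds form: O9-C5 forms, and N8-C7 forms. C5-C7 drops to a single bond, and so does N4-O9. What closes is `CC(=O)O[C@H:5]1[O:9][N:4]=[N:8][C:7]1(C)C`, where O9 is joined to the acetoxy carbon and N8 to the dimethyl carbon.

We have one set of structures for this step, saddle point and minima, all optimised at B3LYP-D3(BJ)/def2-SVP. The other levels are single points on those structures. What do we want to know? How high is the barrier at the level of the geometries, and what does each other level do to that number?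

Before any energy goes on the board, the convention: what follows is electronic energy at B3LYP-D3(BJ)/def2-SVP in the gas phase wherever nothing else is named, with each barrier counted from the separated molecules.

We begin with the dispersion term, keeping the basis set: at B3LYP-D3(BJ)/def2-SVP, in electronic energy, the D3(BJ) dispersion term lowers the barrier, counted from the separated molecules, by 5.8 kcal/mol. Next we keep the dispersion term and take another basis set: going from B3LYP-D3(BJ)/def2-SVP to B3LYP-D3(BJ)/6-31G(d)//B3LYP-D3(BJ)/def2-SVP, in electronic energy in the gas phase, lowers the barrier, counted from the separated molecules, by 1.8 kcal/mol. Then the triple-zeta basis: going from B3LYP-D3(BJ)/def2-SVP to B3LYP-D3(BJ)/def2-TZVP//B3LYP-D3(BJ)/def2-SVP, in electronic energy in the gas phase, raises the barrier, counted from the separated molecules, by 3.4 kcal/mol. The remaining level on our board differs in both respects: going from B3LYP-D3(BJ)/def2-SVP to ωB97M-V/def2-TZVP//B3LYP-D3(BJ)/def2-SVP, in electronic energy in the gas phase, raises the barrier, counted from the separated molecules, by 5.3 kcal/mol.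

Now the heights themselves, in the same order of levels. For our own geometry level the calculation gives a 24.0 kcal/mol barrier in electronic energy above the separated molecules at B3LYP-D3(BJ)/def2-SVP in the gas phase. With the dispersion term left out we write a 29.8 kcal/mol barrier in electronic energy above the separated molecules at B3LYP/def2-SVP//B3LYP-D3(BJ)/def2-SVP in the gas phase. The next line on the board is a 22.2 kcal/mol barrier in electronic energy above the separated molecules at B3LYP-D3(BJ)/6-31G(d)//B3LYP-D3(BJ)/def2-SVP in the gas phase. Under it stands a 27.4 kcal/mol barrier in electronic energy above the separated molecules at B3LYP-D3(BJ)/def2-TZVP//B3LYP-D3(BJ)/def2-SVP in the gas phase. The board closes with a 29.3 kcal/mol barrier in electronic energy above the separated molecules at ωB97M-V/def2-TZVP//B3LYP-D3(BJ)/def2-SVP in the gas phase.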